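In `[CH2:4]=[S+:6][O-:1].CC(=O)c1ccc([C:5]#[CH:9])cc1>>CC(=O)c1ccc([C:5]2=[CH:9][O:1][S:6][CH2:4]2)cc1` two bonds have to be made, C4-C5 and O1-C9, and no bond is drawn as broken outright. C4 is the methylene carbon of the sulfine `[CH2:4]=[S+:6][O-:1]`, and O1 is the oxygen on its S6. C5 and C9 are the two carbons of the triple bond in `[CH:9]#[C:5]c1ccc(C(C)=O)cc1`: C5 carries the benzene ring with the acetyl group, and C9 carries a hydrogen. C4-S6 drops to a single bond. C5-C9 is drawn triple on the left and double on the right. The product `CC(=O)c1ccc([C:5]2=[CH:9][O:1][S:6][CH2:4]2)cc1` holds a five-membered ring made of C5, C9, O1, S6 and C4, and the formal charges on S6 and O1 are gone from it. As drawn, from left to right, this step is a 1,3-dipolar cycloaddition of a sulfine (a thiocarbonyl oxide) to an alkyne.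

At the saddle point the reacting atoms form a ring of five atoms. That saddle point and the minima on both sides were optimised at B3LYP-D3(BJ)/def2-SVP in the gas phase, and each further level named here is a single point on those structures. How high is the barrier on these structures, and how far does its value differ from one level to another? What does each level give for the reaction energy?

The level is B3LYP-D3(BJ)/def2-SVP in the gas phase and the energies are given in electronic energy, unless something else is named; a barrier is counted from the separated molecules. The calculation arrives at a 12.9 kcal/mol barrier in electronic energy above the separated molecules at B3LYP-D3(BJ)/def2-SVP in the gas phase. Across the whole step it finds a reaction energy of -66.1 kcal/mol in electronic energy between the separate, relaxed molecules of the two sides at B3LYP-D3(BJ)/def2-SVP in the gas phase.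

The first single point exchanges the basis set and keeps the rest of the level's name. It yields a 12.8 kcal/mol barrier in electronic energy above the separated molecules at B3LYP-D3(BJ)/6-31G(d)//B3LYP-D3(BJ)/def2-SVP in the gas phase. Beside that barrier stands a reaction energy of -65.1 kcal/mol in electronic energy between the separate, relaxed molecules of the two sides at B3LYP-D3(BJ)/6-31G(d)//B3LYP-D3(BJ)/def2-SVP in the gas phase. In electronic energy in the gas phase, the change from B3LYP-D3(BJ)/def2-SVP to B3LYP-D3(BJ)/6-31G(d)//B3LYP-D3(BJ)/def2-SVP moves the barrier, counted from the separated molecules, by 0.1 kcal/mol, which counts as about the same.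

On those geometries the next single point gives a 19.4 kcal/mol barrier in electronic energy above the separated molecules at B3LYP/6-31G(d)//B3LYP-D3(BJ)/def2-SVP in the gas phase. The whole step comes out with a reaction energy of -58.9 kcal/mol in electronic energy between the separate, relaxed molecules of the two sides at B3LYP/6-31G(d)//B3LYP-D3(BJ)/def2-SVP in the gas phase. In electronic energy in the gas phase, the change from B3LYP-D3(BJ)/def2-SVP to B3LYP/6-31G(d)//B3LYP-D3(BJ)/def2-SVP raises the barrier, counted from the separated molecules, by 6.5 kcal/mol.

Another functional enters on that basis set. On the same geometries it yields a 16.2 kcal/mol barrier in electronic energy above the separated molecules at M06-2X/6-31G(d)//B3LYP-D3(BJ)/def2-SVP in the gas phase. For the whole step it yields a reaction energy of -69.4 kcal/mol in electronic energy between the separate, relaxed molecules of the two sides at M06-2X/6-31G(d)//B3LYP-D3(BJ)/def2-SVP in the gas phase. In electronic energy in the gas phase, the change from B3LYP-D3(BJ)/def2-SVP to M06-2X/6-31G(d)//B3LYP-D3(BJ)/def2-SVP raises the barrier, counted from the separated molecules, by 3.2 kcal/mol.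

That functional then meets another basis set. On those geometries the calculation now has a 23.4 kcal/mol barrier in electronic energy above the separated molecules at M06-2X/def2-TZVP//B3LYP-D3(BJ)/def2-SVP in the gas phase. With it stands a reaction energy of -52.5 kcal/mol in electronic energy between the separate, relaxed molecules of the two sides at M06-2X/def2-TZVP//B3LYP-D3(BJ)/def2-SVP in the gas phase. In electronic energy in the gas phase, the change from B3LYP-D3(BJ)/def2-SVP to M06-2X/def2-TZVP//B3LYP-D3(BJ)/def2-SVP raises the barrier, counted from the separated molecules, by 10.5 kcal/mol.

The series closes with a third functional on that basis set. On the same geometries the last single point gives a 19.0 kcal/mol barrier in electronic energy above the separated molecules at PBE0-D3(BJ)/def2-TZVP//B3LYP-D3(BJ)/def2-SVP in the gas phase. Its value for the whole step is a reaction energy of -56.1 kcal/mol in electronic energy between the separate, relaxed molecules of the two sides at PBE0-D3(BJ)/def2-TZVP//B3LYP-D3(BJ)/def2-SVP in the gas phase. In electronic energy in the gas phase, the change from B3LYP-D3(BJ)/def2-SVP to PBE0-D3(BJ)/def2-TZVP//B3LYP-D3(BJ)/def2-SVP raises the barrier, counted from the separated molecules, by 6.1 kcal/mol.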